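`CO[C:8](C)=[C:1]=O.FC(F)[CH:9]=[O:4]`

Both reactions start from the same ketene, `CO[C:8](C)=[C:1]=O`, with a methoxy group and a methyl group on C8 and the carbonyl carbon C1 joined to it. The partner is an aldehyde, and the one change sits on its carbonyl carbon C9: a difluoromethyl group in `O=CC(F)F`, a 3-(trifluoromethyl)phenyl group in `O=Cc1cccc(C(F)(F)F)c1`. Drawn with labels, the difluoromethyl member is `CO[C:8](C)=[C:1]=O.FC(F)[CH:9]=[O:4]>>CO[C@@:8]1(C)[C:1](=O)[O:4][C@@H:9]1C(F)F` and the other member is `CO[C:8](C)=[C:1]=O.FC(F)(F)c1cccc([CH:9]=[O:4])c1>>CO[C@:8]1(C)[C:1](=O)[O:4][C@H:9]1c1cccc(C(F)(F)F)c1`. C8-C9 forms and C1-O4 forms, while C8-C1 drops to a single bond and C9-O4 drops to a single bond. The product in both cases is a four-membered lactone. The group that varies therefore stands directly on an atom that gains a bond.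

The forecaster reasoned that a difluoromethyl group attached straight to C9 should pull strongly on that carbon through a single bond. It reasoned that the aryl aldehyde would have to give up part of the conjugation between carbonyl and ring as C9 turns tetrahedral. The forecaster argued that a trifluoromethyl group at the meta position should act on C9 only through the ring and sharpen it much less. The forecaster concluded that the difluoromethyl member should have the lower barrier, and it guessed a figure for the gap.

Energies are given in electronic energy at ωB97M-V/def2-TZVP//B3LYP-D3(BJ)/def2-SVP in the gas phase, unless something else is named, and a barrier is counted from the separated molecules. The blind forecast that the difluoromethyl member would have the lower barrier holds: the barrier in electronic energy above the separated molecules at ωB97M-V/def2-TZVP//B3LYP-D3(BJ)/def2-SVP in the gas phase for the 3-(trifluoromethyl)phenyl member, 14.9 kcal/mol, is higher than that for the difluoromethyl member, 13.7 kcal/mol. As to the size of the gap, the blind forecast of 3.0 kcal/mol for the gap by which the difluoromethyl member would lie below the other, both barriers taken in electronic energy above the separated molecules at ωB97M-V/def2-TZVP//B3LYP-D3(BJ)/def2-SVP in the gas phase, came out 1.8 kcal/mol too large, which counts as a hit. In the calculation, the barrier in electronic energy above the separated molecules at ωB97M-V/def2-TZVP//B3LYP-D3(BJ)/def2-SVP in the gas phase of the 3-(trifluoromethyl)phenyl member lies 1.2 kcal/mol above that of the difluoromethyl member. Beside these stands a second pair of barriers: the barrier in electronic energy above the separated molecules at B3LYP-D3(BJ)/def2-SVP in the gas phase for the difluoromethyl member, 8.7 kcal/mol, and that for the 3-(trifluoromethyl)phenyl member, 8.6 kcal/mol, are about the same.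

Now the two transition states. Bond orders are Wiberg bond orders in the IAO basis, at B3LYP-D3(BJ)/def2-SVP. The transition state is early in both members. The varied group stands on C9. The next bond to ask about is the new one at that carbon, C8-C9. The share of its change in bond order that C8-C9 has made at the transition state of the 3-(trifluoromethyl)phenyl member, 16%, is smaller than that at the transition state of the difluoromethyl member, 29%. The other forming bond is C1-O4, with O4 joined to C9 and C1 coming from the ketene. Here the calculation has it that the share of its change in bond order that C1-O4 has made at the transition state of the 3-(trifluoromethyl)phenyl member, 35%, is larger than that at the transition state of the difluoromethyl member, 22%. Within the 3-(trifluoromethyl)phenyl member, C1-O4 is further along than C8-C9 at the transition state of the 3-(trifluoromethyl)phenyl member. Now the two forming bonds as a pair: the mean share of their change in bond order that the two forming bonds have made at the transition state of the difluoromethyl member, 25%, and that at the transition state of the 3-(trifluoromethyl)phenyl member, 25%, are about the same. How evenly do they change? The synchronicity at the transition state of the 3-(trifluoromethyl)phenyl member, 0.61, is smaller than that at the transition state of the difluoromethyl member, 0.87. Where the step ends, at the lactone, the reaction energy in electronic energy between the separate, relaxed molecules of the two sides at ωB97M-V/def2-TZVP//B3LYP-D3(BJ)/def2-SVP in the gas phase for the difluoromethyl member, -47.6 kcal/mol, is lower than that for the 3-(trifluoromethyl)phenyl member, -42.1 kcal/mol.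

Does the share that C1-O4 has made at the transition state go with the barrier in this pair?

In this pair the lower barrier in electronic energy above the separated molecules at ωB97M-V/def2-TZVP//B3LYP-D3(BJ)/def2-SVP in the gas phase goes with the smaller share of its change in bond order that C1-O4 has made at the transition state.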